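Which bonds change in `CN(C)C(=O)[C@@H:4]1[CH:11]=[CH:10][CH2:7][CH:3]=[CH:2]1>>CN(C)C(=O)[c:4]1[cH:11][cH:10][cH:7][cH:3][cH:2]1.[H][H]`, and what barrier does the calculation give for this step?

The step drawn here, read from left to right, is a loss of dihydrogen from a cyclohexa-1,4-diene to an arene.

H4-H7 has to form, and H4-C4 and C7-H7 have to break: one new bond and two lost. The reactant is a six-membered carbon ring that carries a dimethylamide group. Its ring runs from C4 through C11, C10, C7, C3 and C2 back to C4, with double bonds drawn at C11-C10 and C3-C2. C4 bears the carbonyl carbon of the dimethylamide group, and H4 is its only hydrogen. C7 stands across the ring from C4 and bears two hydrogens, H7 and one without a label. In the arene product, C4 bears the carbonyl carbon and its two ring neighbours, and C7 bears one hydrogen. The second product is dihydrogen, made of H4 and H7. C4-C11, C4-C2, C10-C7 and C7-C3 gain double-bond character, and C11-C10 and C3-C2, drawn double in the reactant, give up part of theirs.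

The geometries are those optimised in the gas phase, and a solvent model enters by single-point energies on them; the level is B3LYP-D3(BJ)/def2-SVP throughout, and the kind of energy is electronic; the zero of every barrier is the reactant at its lowest located minimum. For this step a barrier of 45.5 kcal/mol in a conductor-like polarizable continuum model of acetonitrile stands beside one of 45.7 kcal/mol in the SMD (solvation model based on density) continuum model of acetonitrile: the change of model shifts the barrier by +0.2 kcal/mol. Looking at all 117 counted steps of this class, the shifts centre on a median of +0.3 kcal/mol, with eight of ten inside +0.2 kcal/mol to +0.3 kcal/mol; this step belongs to those counted and lies at the lower edge of that span. For a further step that belongs to this class, the barrier in the conductor-like model of acetonitrile plus 0.3 kcal/mol serves as the estimate of the one in the SMD model of acetonitrile; the margin on that is 0.1 kcal/mol (so far does the span reach from its median); the margin is on the shift alone, not on how true either model is. For the step at hand, 45.5 kcal/mol plus 0.3 kcal/mol gives 45.8 kcal/mol; computed in the SMD model of acetonitrile, the barrier is 45.7 kcal/mol, and that leaves 0.1 kcal/mol, inside the margin; the barrier in the conductor-like model of acetonitrile, left as it is, lies 0.2 kcal/mol from the value computed in the SMD model of acetonitrile.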